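What does this step do, atom by atom, and what can I carry from it to a further step of its kind?

Start with the groups at the reacting atoms, read from the left side of `O=C1CC[CH:6]=[C:10]1Br.Fc1c(F)c(F)c([C:3](=[O:7])[O:5][OH:2])c(F)c1F>>O=C1CC[C@H:6]2[C@:10]1(Br)[O:2]2.Fc1c(F)c(F)c([C:3]([OH:7])=[O:5])c(F)c1F`: C10 carries a bromine atom and is bonded to the ketone carbon, while C6 carries one hydrogen and is bonded to a methylene group.

The step drawn here, read from left to right, is an epoxidation of an alkene by a peracid (the Prilezhaev reaction).

The alkene, `O=C1CCC=C1Br`, is a cyclic ketone with five ring atoms. The peracid, `[O:7]=[C:3]([O:5][OH:2])c1c(F)c(F)c(F)c(F)c1F`, has a benzene ring with five fluorine atoms, and its sixth ring carbon is bonded to C3. C3 is double-bonded to O7 and single-bonded to O5. O5 is joined to O2, and O2 holds H2.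

On the right stand `O=C1CC[C@@H]2O[C@]12Br`, an epoxide, and `O=C(O)c1c(F)c(F)c(F)c(F)c1F`, the carboxylic acid of the same fluorinated ring.

C6-O2 and C10-O2 are new bonds, and they close a ring. This new ring has three atoms and shares one bond with the five-membered ring. C6-C10 drops to a single bond. O2-O5 breaks, and O2 passes from O5 to C6 and C10. O2-H2 breaks and H2-O7 forms, and H2 passes from O2 to O7. On the acid side, C3-O7 drops to a single bond, and O5-C3 rises to a double bond.

The geometries come from B3LYP-D3(BJ)/def2-SVP and stay the same at both levels; each reaction energy is taken between the separate, relaxed molecules of the two sides; the comparison is of electronic energies in the gas phase.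

This step's reaction energy is -44.0 kcal/mol at B3LYP-D3(BJ)/def2-SVP and -40.9 kcal/mol at B3LYP-D3(BJ)/def2-TZVP: the reaction energy shifts by +3.1 kcal/mol.

Among the 503 steps counted for this class, the median shift is +2.8 kcal/mol, with eight of ten between +2.3 kcal/mol and +3.4 kcal/mol; this step, one of those counted, lies inside that span.

As to a further step of the class, the reaction energy at B3LYP-D3(BJ)/def2-TZVP is estimated as the one at B3LYP-D3(BJ)/def2-SVP plus 2.8 kcal/mol, usually to within 0.6 kcal/mol, as far as that span reaches from the median; that margin is on the change of level alone.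

Worked on this step, -44.0 kcal/mol plus 2.8 kcal/mol makes -41.2 kcal/mol, against -40.9 kcal/mol at B3LYP-D3(BJ)/def2-TZVP; the two values lie 0.3 kcal/mol apart, inside the margin.

How often such an estimate holds was counted on some computed cases of the class; for further cases it may hold less often.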